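What can be read off `FC(F)(F)O[C:5]([O:7][CH2:8][CH:1]=[CH2:2])=[CH2:3]` before any energy is known? C5 carries three things: the methylene end C3, the trifluoromethoxy group, and O7, which leads on through C8 and C1 to the terminal carbon C2. The product is `FC(F)(F)O[C:5](=[O:7])[CH2:3][CH2:2][CH:1]=[CH2:8]`. In going there C3-C2 forms and O7-C8 breaks. C5-O7 rises to a double bond and C8-C1 rises to a double bond. C3-C5 drops to a single bond and C1-C2 drops to a single bond. At the transition state the reacting atoms form a ring of six atoms, in the boat shape.

How high, and how far down? The forecaster reasoned that trading a carbon-carbon double bond and a carbon-oxygen single bond for a carbonyl and a carbon-carbon single bond should release a lot of energy. It reasoned that the trifluoromethoxy group would unsettle the starting material more than the ester. For the barrier, the forecaster argued that an oxygen on C5 should ease the step, and that the trifluoromethoxy group would help less than an alkoxy group. The forecaster thought that the boat should cost extra over a chair.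

A number means nothing until its convention is fixed: the level is ωB97M-V/def2-TZVP//B3LYP-D3(BJ)/def2-SVP in the gas phase and the energies are given in electronic energy, unless something else is named; a barrier is counted from the reactant at its lowest located minimum. For the saddle point the calculation finds a barrier in electronic energy above the reactant at its lowest located minimum at ωB97M-V/def2-TZVP//B3LYP-D3(BJ)/def2-SVP in the gas phase that comes to 26.1 kcal/mol. On the height, the blind forecast of 30.0 kcal/mol for the barrier in electronic energy above the reactant at its lowest located minimum at ωB97M-V/def2-TZVP//B3LYP-D3(BJ)/def2-SVP in the gas phase came out 3.9 kcal/mol too high. The blind forecast of -25.0 kcal/mol for the reaction energy in electronic energy between the separate, relaxed molecules of the two sides at ωB97M-V/def2-TZVP//B3LYP-D3(BJ)/def2-SVP in the gas phase came out 7.2 kcal/mol too high.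

What does the kind of energy do to this number? With vibrations at rest included, going from electronic energy to electronic energy with zero-point energy at B3LYP-D3(BJ)/def2-SVP in the gas phase lowers the barrier, counted from the reactant at its lowest located minimum, by 1.4 kcal/mol. As to the enthalpy, going from electronic energy to enthalpy at B3LYP-D3(BJ)/def2-SVP in the gas phase lowers the barrier, counted from the reactant at its lowest located minimum, by 1.8 kcal/mol. Then the entropy term enters: going from electronic energy to free energy (harmonic, 1 atm) at B3LYP-D3(BJ)/def2-SVP in the gas phase moves the barrier, counted from the reactant at its lowest located minimum, by 0.1 kcal/mol, which counts as about the same. Is the harmonic picture to be trusted for soft vibrations? The treatment after Grimme lets the entropy of each vibration lie between that of a harmonic oscillator and that of a free rotor, closer to the rotor the softer the vibration, while zero-point energy and enthalpy stay harmonic. Treated this way, the step has a barrier in free energy (low modes after Grimme, 1 atm) above the reactant at its lowest located minimum at ωB97M-V/def2-TZVP//B3LYP-D3(BJ)/def2-SVP in the gas phase that comes to 25.4 kcal/mol. With the other standard state, the result is a barrier in free energy (low modes after Grimme, 1 M) above the reactant at its lowest located minimum at ωB97M-V/def2-TZVP//B3LYP-D3(BJ)/def2-SVP in the gas phase that comes to 25.4 kcal/mol.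

And from where is the count taken? Followed back from the saddle point, the path ends in a minimum of its own, and from there the calculation has a barrier in electronic energy above the minimum at the reactant end of the path at ωB97M-V/def2-TZVP//B3LYP-D3(BJ)/def2-SVP in the gas phase that comes to 22.7 kcal/mol.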